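On the left of `C/[C:6](N)=[C:3](/C)[CH2:1][CH:7]=O>>C[C@@:6](N)([CH:7]=O)[C:3](C)=[CH2:1]`, C6 carries a methyl group and an amino group and is joined by a double bond to C3. C3 carries a second methyl group and the methylene carbon C1. C1 links C3 to the aldehyde carbon C7, which bears one hydrogen and a double-bonded oxygen. The starting molecule is an enamine with a two-carbon aldehyde side chain on C3. On the right stands an aldehyde of the same composition, and this is one reaction step with one molecule on each side. By its class are meant the steps of two public data sets, computed anew, that share its pattern of bonds formed, broken and changed in order between the same elements. The aldehyde carbon C7 changes its partner within the three-carbon chain C1, C3, C6, passing from one end of that chain to the other. The C1-C7 bond breaks and the C6-C7 bond forms. C1-C3 rises to a double bond, and C6-C3 drops to a single bond. At the saddle point the reacting atoms C1, C3, C6 and C7 form a ring of four atoms. No hydrogen changes its carbon: C1 keeps two and C7 keeps one. The amino nitrogen stays on C6 and the oxygen stays on C7. In the product, C6 is a carbon with four different groups, drawn as one stereocentre: methyl, amino, the aldehyde group and C3. C3 now bears its methyl group and a double bond to the end methylene C1. Geometries from B3LYP-D3(BJ)/def2-SVP; on them electronic energies in the gas phase, barriers from the minimum at the reactant end of the path. 64.0 kcal/mol at B3LYP/def2-SVP, 62.8 kcal/mol at B3LYP-D3(BJ)/def2-SVP: this step's barrier moves by -1.2 kcal/mol between the two. Among the 808 steps of its class computed alike the median move is -0.4 kcal/mol; between -1.4 kcal/mol and +0.4 kcal/mol lie eight of ten: this step lies inside that span. Between B3LYP/def2-SVP and B3LYP-D3(BJ)/def2-SVP the class's median move is small, -0.4 kcal/mol: on a next step of this class computed alike it is the allowance that counts: 1.0 kcal/mol around the barrier at B3LYP/def2-SVP with the median added, as in eight of ten or more of these steps. This step's own sum, 63.6 kcal/mol, misses its barrier at B3LYP-D3(BJ)/def2-SVP by 0.8 kcal/mol: within the allowance; taken as it is, the barrier at B3LYP/def2-SVP misses that at B3LYP-D3(BJ)/def2-SVP by 1.2 kcal/mol; this step is one of the 808 steps counted.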